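`[H]/[N:2]=[C:1](/C)N.C[NH:4][NH:8]C`

Six atoms make up the ring in which the bonds change: C1, N2, H8, N8, N4 and H4. What does each of them do? The answer starts from the reaction as drawn: `[H]/[N:2]=[C:1](/C)N.C[NH:4][NH:8]C>>C/[N:4]=[N:8]\C.C[CH:1](N)[NH2:2]`. On the left, C1 and N2 are joined by a double bond, and C1 also carries a methyl group and an amino group. In the partner, N4 and N8 are joined by a single bond, and each of these two nitrogens bears a methyl group and one hydrogen: H4 sits on N4, H8 on N8. On the right, both hydrogens have moved across. C1-H4 forms and H4-N4 breaks. N2-H8 forms and H8-N8 breaks. C1-N2 drops to a single bond, and N4-N8 rises to a double bond.

What has to be known beyond this? Where on the path does the transition state lie? How high does it stand? Do the two hydrogens travel together, or one after the other? The drawn structures leave all of these open, and any number brought to them needs its terms. The level is B3LYP-D3(BJ)/def2-SVP in the gas phase and the energies are given in electronic energy, unless something else is named; a barrier is counted from the complex of the two partners. By bond order is meant the Wiberg bond order in the IAO basis.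

The things to look at are the two hydrogens, each between the atom that holds it on the left of the reaction and the atom that holds it on the right. In the calculation, 26% into the stretch of the path in which the bonds change, the electronic energy at B3LYP-D3(BJ)/def2-SVP in the gas phase stands at 39.2 kcal/mol above the complex of the two partners; C1-H4 is 1.73 Å long (bond order 0.09), N2-H8 is 1.40 Å long (0.30), H4-N4 is 1.05 Å long (0.82), H8-N8 is 1.18 Å long (0.62).

Next, the transition state itself. Where does it stand on the path? The transition state lies at 43% of the stretch of the path in which the bonds change, and judged by how far the bond changes have come, the transition state is central. How high is it? The calculation gives a barrier of 50.2 kcal/mol in electronic energy above the complex of the two partners at B3LYP-D3(BJ)/def2-SVP in the gas phase. Beside it stands a barrier of 61.0 kcal/mol in electronic energy above the complex of the two partners at ωB97M-V/def2-TZVP//B3LYP-D3(BJ)/def2-SVP in the gas phase.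

A careful reader now asks whether anything interrupts the path. The path has a single stage. That leaves the sequence inside this stage: do the two transfers share one timing? Along the path H8-N8 changes before H4-N4, and along the path C1-H4 lags behind N2-H8. For the two bonds that break, the positions can be stated: H8-N8 is half changed at 32% of the stretch of the path in which the bonds change, and H4-N4 is half changed at 49% of that stretch.

What remains to be checked is how the four bonds to hydrogen stand on the other side of the transition state, with each hydrogen now at its new partner. The optimised path has this: 97% into the stretch of the path in which the bonds change, the electronic energy at B3LYP-D3(BJ)/def2-SVP in the gas phase stands at 30.8 kcal/mol above the complex of the two partners; C1-H4 is 1.10 Å long (bond order 0.84), N2-H8 is 1.02 Å long (0.88), H4-N4 is 1.73 Å long (0.09), H8-N8 is 2.07 Å long (0.04). The point at 97% of that stretch is not the path's end: its energy stands 11.9 kcal/mol above the minimum at the product end of the path. The step has a reaction energy in electronic energy between the minima at the two ends of the path at B3LYP-D3(BJ)/def2-SVP in the gas phase that comes to 18.9 kcal/mol.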